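`C[C@:6](c1cccc(Cl)c1)([CH2:7][CH:4]=[CH2:2])[CH:8]=[CH2:1]`

A: C6 is a quaternary carbon: it carries a methyl group, a chlorophenyl group, the methylene C7 of an allyl arm and C8 of a vinyl arm.

B: And the alkene ends?

A: C1 and C2 are terminal methylene carbons, C1 on C8 and C2 on C4. The step as drawn is `C[C@:6](c1cccc(Cl)c1)([CH2:7][CH:4]=[CH2:2])[CH:8]=[CH2:1]>>C/[C:6](c1cccc(Cl)c1)=[CH:8]\[CH2:1][CH2:2][CH:4]=[CH2:7]`.

B: What changes?

A: C2-C1 forms and C7-C6 breaks. C2-C4 drops to a single bond, C4-C7 rises to a double bond, C8-C1 drops to a single bond and C6-C8 rises to a double bond. The step drawn here, read from left to right, is a Cope rearrangement.

B: What would one expect from the structures alone?

A: The forecaster reasoned that the six atoms would shift in one concerted process with a single transition state and no intermediate, so the path should run in one stage.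

B: And the sequence of the two bonds?

A: The forecaster reasoned that cleavage at C6 would be well stabilised by the aromatic ring, by the C8-C1 alkene and by the methyl group. Formation of C2-C1 between two bare terminal carbons was expected to bring little stabilisation, so C7-C6 should stretch well before C2-C1 closes much.

B: Where on the path would the transition state lie?

A: The forecaster expected an exothermic step from the conjugated trisubstituted alkene of the product, and it judged that the transition state should sit near the middle of the path.

B: The reacting atoms form a ring of six atoms at the transition state, in a boat. What height would one expect?

A: The forecaster reasoned that a boat would cost an eclipsing interaction between C4 and C8 and would lose the staggering of a chair. The methyl and chlorophenyl groups on C6 should have less room. It expected a barrier well above that of a typical chair for such a diene. The quaternary substitution should still keep it under the unsubstituted parent boat.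

B: Now the calculation. How many stages does the path have?

A: The blind forecast that the path would run in one stage holds: the path runs in one stage.

B: Which conventions apply from here on?

A: Energies are given in electronic energy at B3LYP-D3(BJ)/def2-SVP in the gas phase and a barrier is counted from the minimum at the reactant end of the path, unless something else is named. The bond orders are of Wiberg's kind, in the IAO basis and the charges are IAO charges.

B: Where do C2-C1 and C7-C6 stand on the climb?

A: In the calculation, at 4% of the stretch of the path in which the bonds change, the electronic energy at B3LYP-D3(BJ)/def2-SVP in the gas phase is 17.8 kcal/mol above the minimum at the reactant end of the path, with C2-C1 at 2.78 Å (bond order 0.02), C7-C6 at 1.73 Å (0.85).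

B: Where does the transition state lie?

A: The transition state comes at 50% of the stretch of the path in which the bonds change.

B: Is that early, central or late?

A: The blind forecast that the transition state would be central holds: early or late is judged here by the bond orders: on average the two forming and breaking bonds have come 48% of their way at the transition state (early under 40%, late over 60%), which makes it central; the place on the way, in per cent of the stretch, is a second measure.

B: Do C2-C1 and C7-C6 change together or one after the other?

A: The blind forecast that C7-C6 would change before C2-C1 along the path holds: along the path C2-C1 lags behind C7-C6. C7-C6 has made half of its change by 39% of the stretch of the path in which the bonds change, and C2-C1 has made half of its change by 62% of that stretch.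

B: How high is the saddle point?

A: The calculation gives a barrier of 44.4 kcal/mol above the minimum at the reactant end of the path, in electronic energy at ωB97M-V/def2-TZVP//B3LYP-D3(BJ)/def2-SVP in the gas phase. Beside it stands a barrier of 34.6 kcal/mol above the minimum at the reactant end of the path, in electronic energy at B3LYP-D3(BJ)/def2-SVP in the gas phase. The blind forecast of 35.0 kcal/mol for the barrier in electronic energy above the minimum at the reactant end of the path at B3LYP-D3(BJ)/def2-SVP in the gas phase came out 0.4 kcal/mol too high, which counts as a hit.

B: And C2-C1 and C7-C6 past the saddle point?

A: Then at 73% of the stretch of the path in which the bonds change, the electronic energy at B3LYP-D3(BJ)/def2-SVP in the gas phase is 27.8 kcal/mol above the minimum at the reactant end of the path, with C2-C1 at 2.06 Å (bond order 0.66), C7-C6 at 2.54 Å (0.11). At 73% of that stretch the path is not yet at its end: the energy there lies 33.9 kcal/mol above the minimum at the product end of the path. The step has a reaction energy of -6.1 kcal/mol between the minima at the two ends of the path, in electronic energy at B3LYP-D3(BJ)/def2-SVP in the gas phase.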